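Look at the step as drawn: `FC(F)C[C@:2]1([Cl:7])[N:3]=[N:6]1>>FC(F)C[C:2][Cl:7].[N:3]#[N:6]`. C2-N3 and C2-N6 have to break, and the right-hand side shows no bond between new partners. N3-N6 rises to a triple bond. The step drawn here, read from left to right, is a loss of dinitrogen from a diazirine to a carbene.

What sits around the reacting atoms? The reactant holds a three-membered ring. C2 is the ring carbon, and it bears Cl7 as well as a carbon chain: a methylene group, then a carbon with two fluorines on it. N3 and N6 are bonded to each other and to C2 alone. On the right, C2 keeps the chain and Cl7, and the two nitrogens leave as a molecule of their own.

That leaves you with open questions. Do the two ring bonds go in one stretch of the path, or does an intermediate lie between? What does the saddle point look like? How high is the climb, and where does the step end?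

Start with the geometry. In the optimised reactant you see a C2-N3 distance of 1.45 Å at the reactant end of the path and a C2-N6 distance of 1.45 Å. As for the course of the path, the path has a single stage. At the saddle point the calculation finds 1.77 Å for C2-N3 and 2.09 Å for C2-N6 at the transition state, and the structure has a single imaginary frequency of 492i cm-1.

Now you need a measure of how far each bond has come. By bond order is meant the Wiberg bond order in the IAO basis, by charge the IAO charge, at B3LYP-D3(BJ)/def2-SVP. The saddle point carries a bond order of 0.63 for C2-N3 at the transition state and a bond order of 0.49 for C2-N6. How far along is each? C2-N3 stands at 34% of its change in bond order, and C2-N6 stands at 49% of its change in bond order. As one figure for the pair, you get a synchronicity of 0.82 at the transition state. And the neighbouring bonds, N3-N6 and C2-Cl7? Here you find a bond order of 2.41 for N3-N6 at the transition state and a bond order of 1.17 for C2-Cl7.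

What happens to the charge on the ring carbon? The calculation places 0.15 e on C2 at the reactant end of the path and -0.06 e on C2 at the transition state.

Where does all this put the saddle point between reactant and products? The saddle point is central.

Now the climb. The level is PBE0-D3(BJ)/def2-TZVP//B3LYP-D3(BJ)/def2-SVP in the gas phase and the energies are given in electronic energy, unless something else is named; a barrier is counted from the minimum at the reactant end of the path. The step has to pass a 35.4 kcal/mol barrier in electronic energy above the minimum at the reactant end of the path at PBE0-D3(BJ)/def2-TZVP//B3LYP-D3(BJ)/def2-SVP in the gas phase. Does a surrounding medium move that figure? Going from the gas phase to the SMD (solvation model based on density) continuum model of acetonitrile at B3LYP-D3(BJ)/def2-SVP, in electronic energy, moves the barrier, counted from the reactant at its lowest located minimum, by 1.0 kcal/mol, which counts as about the same.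

And where does the step end? The calculation closes it with a 15.3 kcal/mol reaction energy in electronic energy between the minima at the two ends of the path at PBE0-D3(BJ)/def2-TZVP//B3LYP-D3(BJ)/def2-SVP in the gas phase. With the geometries unchanged, a better level, ωB97M-V/def2-TZVP, gives this step a reaction energy of +7.0 kcal/mol.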